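Both alkene carbons of the substrate in `c1(NC(c2c3c(cccc3)n(c2)C(=O)/[CH:7]=[CH:1]/C(O)=O)=O)ccccc1.[CH:3]1=[CH:8]C[CH:6]=[CH:9]1>>O=C(Nc1ccccc1)c1cn(C([C@@H:7]2[C@@H:1](C(=O)O)[C@@H:6]3[CH:9]=[CH:3][C@H:8]2C3)=O)c2ccccc21` carry a carbonyl group. C7 bears the acyl carbonyl bonded to the indole nitrogen, and C1 bears the carboxylic acid. The indole ring also carries a phenyl carboxamide on its five-membered ring. In the cyclopentadiene, C6 and C9 are doubly bonded, as are C3 and C8, and a methylene group joins C6 to C8. C1-C6 and C7-C8 form. C1-C7 turns into a single bond, as do C6-C9 and C3-C8, and C9-C3 becomes double. The reaction is a Diels-Alder reaction.

The forecaster was shown the drawings, the bonds that change, the method and the questions, but no number. It expected an acceptor at each end to activate the alkene strongly. It reasoned that the cyclopentadiene would be ready to react in its locked s-cis shape. The forecaster thought that dispersion and stacking would hold the partners together before reaction. It reasoned that part of this hold would be lost at the compact transition state. That loss should raise the barrier slightly.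

The forecaster reasoned that carbonyls at both ends would keep the forming bonds only mildly unequal. It argued that the lone pair of the ring nitrogen would be tied up in the aromatic ring and further drained by the carboxamide. It judged that the acyl carbonyl would behave like a ketone and accept charge better than the carboxylic acid. The largest coefficient of the acceptor orbital should then sit on C1. The forecaster expected C1-C6 to be the shorter forming bond at the saddle point and C7-C8 the longer. The neural network potential OrbMol v2 produced both geometries and energies. The potential was trained to match ωB97M-V/def2-TZVPD. Energies and geometries both carry a correction from a small network trained on related steps at the potential's target DFT level.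

What does the saddle point look like? GFN2-xTB provided charges and Wiberg bond orders. The transition state shows 2.15 Å for C1-C6 and 2.26 Å for C7-C8. For the forming bond at C6, the forecast of 2.15 Å for C1-C6 came out right to the printed digit. The forecast of 2.32 Å for C7-C8 turned out 0.06 Å too long. The two forming bonds have a C1-C6 bond order of 0.34 and a C7-C8 bond order of 0.29. The alkene of the substrate shows a C1-C7 bond order of 1.42. Within the cyclopentadiene the computation finds a C6-C9 bond order of 1.43, a C9-C3 bond order of 1.41 and a C3-C8 bond order of 1.46.

Which partner gives electrons? The cyclopentadiene has given up electron density at the saddle point, and the substrate has taken up electron density at the saddle point. In the product, the optimised structure shows C1-C6 measuring 1.57 Å at the end of the path and C7-C8 measuring 1.57 Å in the path's last minimum.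

How high is the step? The zero is the complex of both partners, in gas-phase electronic energy. The calculation arrives at a barrier of 13.0 kcal/mol. The blind forecast of 14.0 kcal/mol for the barrier came out 1.0 kcal/mol too high. The product side comes out with a reaction energy of -25.5 kcal/mol from start to end of the path. The barrier starts from a single arrangement and conformer of the partners, and a lower one is not ruled out.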